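What could the forecaster see? It had the structures, the bonds that change, the level, the medium and the question asked. It could see no energy, no length and no bond order from the calculation, so everything it wrote down came from the drawing alone.

The drawing is this: `C[C:9](=[O:3])[C@H:1](C1CCC1)[SiH:5](C)C>>C/[C:9]([O:3][SiH:5](C)C)=[CH:1]\C1CCC1`. As drawn, from left to right, this step is a 1,3-shift of a silyl group from carbon to oxygen. On the left, C1 carries a hydrogen, the cyclobutyl ring and the silicon atom Si5, which itself bears two methyl groups and a hydrogen. C1 is also joined to the carbonyl carbon C9, which holds a methyl group and the oxygen O3. Reading across to the right side, Si5-C1 breaks and Si5-O3 forms, while C1-C9 rises to a double bond and C9-O3 drops to a single bond.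

What can be argued from that alone? The forecaster expected the two methyls and the hydrogen to leave the silicon compact and somewhat more electrophilic, which should ease the approach to oxygen. The forecaster thought the cyclobutyl group on C1 would neither help nor strongly hurt. The methyl on C9 should be a spectator. The forecaster reasoned that shifts of this kind would need heating, and it judged the height of the barrier from that. The forecaster reasoned that trading a silicon-carbon bond for a much stronger silicon-oxygen bond should carry the step clearly downhill. It concluded that the transition state would be central. The forecaster expected Si5-C1 to stretch beyond its normal length, and it expected Si5-O3 to stay longer at the transition state than in the product.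

Each of those claims needs its own test. Does one saddle point link the two ends at all? The path has a single stage, and its saddle point carries a single imaginary frequency of 382i cm-1.

How long is the bond that must go? The breaking bond starts from Si5-C1 at 1.93 Å at the reactant end of the path. The optimised structure then has Si5-C1 at 2.29 Å at the transition state, and the forecast of 2.25 Å for Si5-C1 came out 0.04 Å too short, which counts as a hit.

Where must the new bond arrive? The calculation has Si5-O3 at 1.69 Å at the product end of the path. The saddle point itself shows Si5-O3 at 1.95 Å at the transition state; the forecast of 1.95 Å for Si5-O3 came out exactly right, which counts as a hit.

Geometry leaves the main question open: how high is the climb? What follows is free energy (harmonic, 1 atm) at ωB97M-V/def2-TZVP on geometries from B3LYP-D3(BJ)/def2-SVP in the gas phase wherever nothing else is named, with each barrier counted from the minimum at the reactant end of the path. Does a surrounding medium move the height? Going from the gas phase to a conductor-like polarizable continuum model of acetonitrile at B3LYP-D3(BJ)/def2-SVP, in electronic energy, raises the barrier, counted from the reactant at its lowest located minimum, by 1.2 kcal/mol. Going from the gas phase to a conductor-like polarizable continuum model of toluene at B3LYP-D3(BJ)/def2-SVP, in electronic energy, moves the barrier, counted from the reactant at its lowest located minimum, by 0.6 kcal/mol, which counts as about the same.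

And how firmly can the height be stated when the method changes? The barrier in free energy (harmonic, 1 atm) above the minimum at the reactant end of the path in the gas phase, always with the saddle point and the minima on both sides as optimised at B3LYP-D3(BJ)/def2-SVP, comes to 28.5 kcal/mol at B3LYP-D3(BJ)/def2-SVP, 29.4 kcal/mol at M06-2X/6-311+G(d,p), 30.9 kcal/mol at ωB97X-D/6-311+G(d,p), 27.8 kcal/mol at ωB97X-D/def2-TZVP and 25.0 kcal/mol at ωB97M-V/def2-TZVP. The blind forecast of 29.0 kcal/mol for the barrier in free energy (harmonic, 1 atm) above the minimum at the reactant end of the path at ωB97M-V/def2-TZVP//B3LYP-D3(BJ)/def2-SVP in the gas phase came out 4.0 kcal/mol too high.

What separates the two ends of the path? The step as a whole comes to a reaction energy of -14.0 kcal/mol in free energy (harmonic, 1 atm) between the minima at the two ends of the path at ωB97M-V/def2-TZVP//B3LYP-D3(BJ)/def2-SVP in the gas phase.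

One question remains, and lengths alone cannot answer it: how far have the bonds come at the saddle point? Charges are IAO charges and bond orders are Wiberg bond orders in the IAO basis, at B3LYP-D3(BJ)/def2-SVP. The structure there has an Si5-O3 bond order of 0.43 at the transition state and an Si5-C1 bond order of 0.37. The drawn shift of the double bond appears in a C1-C9 bond order of 1.36 and a C9-O3 bond order of 1.36.

Do the atoms carry anything of this motion? Si5 goes from a charge of 0.94 e on Si5 at the reactant end of the path to a charge of 1.05 e on Si5 at the transition state. O3 goes from a charge of -0.42 e on O3 at the reactant end of the path to a charge of -0.51 e on O3 at the transition state. C1 goes from a charge of -0.41 e on C1 at the reactant end of the path to a charge of -0.37 e on C1 at the transition state.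

What does the motion across the saddle point look like? Si5-O3 makes up 38% of the stretching of the two forming and breaking bonds in the imaginary mode, and Si5-C1 makes up 62% of the stretching of the two forming and breaking bonds in the imaginary mode.

Then the measure of progress itself. Si5-O3 has covered 54% of the way to its product bond order at the transition state, and Si5-C1 has covered 55% of the way to its product bond order. On average the two forming and breaking bonds stand at 55% of their change in bond order, with a synchronicity of 0.99 at the transition state. At the transition state, Si5-C1 and Si5-O3 are about equally far along. The blind forecast that the transition state would be central holds: the saddle point is central.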